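The forecaster could see two reactants, two products and the list of bonds that change. It could not see a geometry, a bond order or an energy.

What do the drawn structures say? The reactants are `[H]/[N:3]=[CH:9]\C[CH:6]=[CH2:4]` and `[NH2:11]/[CH:12]=[CH:10]/[CH3:13]`. The products are `[H]/[N:11]=[CH:12]/[CH:10]=[CH2:13]` and `C1[CH:6]([CH3:4])[CH:9]1[NH2:3]`. Between the two pictures, two hydrogen atoms change molecules. H11-N11 breaks and N3-H11 forms. H13-C13 breaks and C4-H13 forms. Within the molecule that receives the hydrogen atoms, C9-C6 forms. C9 and C6 are each bonded to the same methylene carbon, so a three-membered ring closes in that product. In the other product, the nitrogen atom N11 and the carbon atom C13 each carry one hydrogen atom fewer than in the reactant.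

How high did the forecaster put the barrier? The forecaster reasoned that five bonds change at once in a large cyclic arrangement of atoms. It expected the hydrogen atoms to change hands between atoms that no rigid small ring keeps in place. It thought that the receiving chain would have to bring C9 and C6 toward each other. The forecaster judged the groups to be of limited help: the giving molecule should release its hydrogen atoms more readily because its product gains conjugation, and N3 should accept a hydrogen atom well. It argued that closing a three-membered ring while a methyl carbon gives up a hydrogen atom would be costly, so the barrier should stand above that of a simple pericyclic hydrogen transfer.

Where did it place the transition state? The forecaster assumed that the costs and gains of the reaction would about balance. It inferred that the transition state should therefore be central. For N3-H11 it expected a bond about half made and a length to go with that. For C9-C6 it expected a long distance, since it thought that bonds between carbon atoms would form late next to hydrogen transfers.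

The RGD1 data set gives the saddle point and the energies: electronic energies at B3LYP-D3/TZVP in the gas phase, each side as the set optimised it, each molecule on its own. Ours, on the set's geometries, are the bond orders (Wiberg, IAO basis) and the IAO charges, at B3LYP-D3(BJ)/def2-SVP. The set assigned the saddle point to this reaction with a trained classifier, and it reports no path followed from it at a DFT level.

What does the nitrogen-to-nitrogen transfer look like at the saddle point? The optimised structure has N3-H11 at 1.07 Å at the transition state and H11-N11 at 1.68 Å. On the new bond to N3, the forecast of 1.30 Å for N3-H11 is 0.23 Å longer than the calculated value. In bond orders, the calculation finds an N3-H11 bond order of 0.72 and an H11-N11 bond order of 0.18.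

And the ring closure? The two carbon atoms stand apart, with C9-C6 at 2.17 Å. The forecast of 2.20 Å for C9-C6 is 0.03 Å longer than the calculated value and counts as a hit. The bond order between them is small: the bond order of C9-C6 at the transition state, 0.31, is smaller than that of N3-H11, 0.72.

What of the hydrogen atom between the two carbon atoms? H13 sits between C4 and C13, with C4-H13 at 1.35 Å at the transition state and H13-C13 at 1.40 Å. H13-C13 and C4-H13 are about equally far along at the transition state.

How far has each bond come? For the three bonds that form: N3-H11 stands at 78% of its change in bond order at the transition state, C4-H13 stands at 51% of its change in bond order, and C9-C6 stands at 32% of its change in bond order. For the two bonds that break: H11-N11 stands at 80% of its change in bond order, and H13-C13 stands at 54% of its change in bond order. Over all five, the several forming and breaking bonds have made 59% of their change in bond order on average. The spread among them is expressed by a synchronicity of 0.83 at the transition state. As to the place of the saddle point between the two sides, the blind forecast that the transition state would be central holds: the saddle point is central.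

How do the two sides compare in energy? The data set has a 10.4 kcal/mol reaction energy. At this level, the reaction lies further uphill than the near balance of costs and gains that the forecaster assumed. For the way back there is a reverse barrier above the separate products that comes to 34.4 kcal/mol.

How high is the barrier? In the forward direction the calculation gives a 44.8 kcal/mol barrier above the separate reactants. Against this number, the blind forecast of 50.0 kcal/mol for the barrier lies 5.2 kcal/mol over the calculated value. A second calculation, at the more reliable ωB97M-V/def2-TZVP//B3LYP-D3(BJ)/def2-SVP and with each molecule at its lowest located minimum, gives this step a forward barrier of 58.4 kcal/mol and a reaction energy of +5.1 kcal/mol.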